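Which rings can these two molecules close, and how high is the barrier on each route?

Start with what all eight paths share: the same two molecules, the furan `C=C/C=C/c1ccco1` and the aldehyde `CCCC=O`. In every path the aldehyde reacts through its two carbonyl atoms, labelled `CCC[CH:10]=[O:11]`. C10-O11 drops to a single bond, one new carbon-carbon bond and one new carbon-oxygen bond form, and at the transition state the reacting atoms form a ring of six atoms.

The paths part at the furan. It can react through its ring, labelled `C=C/C=C/[c:8]1o[cH:1][cH:7][cH:12]1`, where C8 carries the chain and C1 is the other carbon beside the ring oxygen. Or it can react through its chain, labelled `c1coc(/[CH:2]=[CH:3]/[CH:4]=[CH2:5])c1`, where C2 stands on the ring and C5 is the methylene end.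

Path 6 forms C8-C10 and C1-O11. Path 2 forms C5-C10 and C2-O11. Path 7 and path 8 form C1-C10 and C8-O11. Path 4 forms C2-C10 and C5-O11. Path 5, path 1 and path 3 form the bonds of path 6, path 2 and path 4 respectively. Where the bonds are the same, a name tells the two paths apart, with propyl as the reference group: path 6, path 2, path 8 and path 4 are exo, while path 5, path 1, path 7 and path 3 are endo.

Read the drawn products next. On the ring paths C7-C12 rises to a double bond, while C8-C12 and C1-C7 drop to single bonds. Path 7, for one, gives the bridged `C=C/C=C/[C@@]12C=C[C@@H](O1)[C@H](CCC)O2`. On the chain paths C3-C4 rises to a double bond, while C2-C3 and C4-C5 drop to single bonds, and the furan ring stays as drawn. Path 1, for one, gives `CCC[C@H]1CC=C[C@@H](c2ccco2)O1`.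

Three questions are open. How far have the new bonds come at each transition state? Which of the two has come further? How high is each barrier?

Before any progress is quoted, note that bond orders are Wiberg bond orders in the IAO basis, at B3LYP-D3(BJ)/def2-SVP. Overall, the transition state is central in all eight paths. For the energies, unless something else is named, an energy here is an electronic energy at ωB97M-V/def2-TZVP on geometries from B3LYP-D3(BJ)/def2-SVP in the gas phase and a barrier is counted from the separated molecules.

In the calculation, path 6 shows 1.98 Å for C8-C10 and 1.84 Å for C1-O11 at the transition state of path 6, and the two forming bonds have made 54% of their change in bond order on average. That path has a 28.0 kcal/mol barrier in electronic energy above the separated molecules at ωB97M-V/def2-TZVP//B3LYP-D3(BJ)/def2-SVP in the gas phase on path 6.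

The optimised structure of path 2 has 1.91 Å for C5-C10 and 2.21 Å for C2-O11 at the transition state of path 2, and the two forming bonds have made 40% of their change in bond order on average. Path 2 comes to a 26.5 kcal/mol barrier in electronic energy above the separated molecules at ωB97M-V/def2-TZVP//B3LYP-D3(BJ)/def2-SVP in the gas phase on path 2.

Path 7 shows 1.75 Å for C1-C10 and 2.05 Å for C8-O11 at the transition state of path 7, and the two forming bonds have made 56% of their change in bond order on average. It has a 26.4 kcal/mol barrier in electronic energy above the separated molecules at ωB97M-V/def2-TZVP//B3LYP-D3(BJ)/def2-SVP in the gas phase on path 7.

Its exo partner, path 8, shows 1.76 Å for C1-C10 and 2.05 Å for C8-O11 at the transition state of path 8, and the two forming bonds have made 55% of their change in bond order on average. Path 8 has a 26.5 kcal/mol barrier in electronic energy above the separated molecules at ωB97M-V/def2-TZVP//B3LYP-D3(BJ)/def2-SVP in the gas phase on path 8.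

Path 4 shows 2.16 Å for C2-C10 and 1.88 Å for C5-O11 at the transition state of path 4, and the two forming bonds have made 44% of their change in bond order on average. It comes to a 28.5 kcal/mol barrier in electronic energy above the separated molecules at ωB97M-V/def2-TZVP//B3LYP-D3(BJ)/def2-SVP in the gas phase on path 4.

Path 5 shows 1.93 Å for C8-C10 and 1.87 Å for C1-O11 at the transition state of path 5, and the two forming bonds have made 55% of their change in bond order on average. It has a 27.6 kcal/mol barrier in electronic energy above the separated molecules at ωB97M-V/def2-TZVP//B3LYP-D3(BJ)/def2-SVP in the gas phase on path 5.

Path 1 shows 1.90 Å for C5-C10 and 2.20 Å for C2-O11 at the transition state of path 1, and the two forming bonds have made 42% of their change in bond order on average. It has a 25.7 kcal/mol barrier in electronic energy above the separated molecules at ωB97M-V/def2-TZVP//B3LYP-D3(BJ)/def2-SVP in the gas phase on path 1.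

Path 3 shows 2.11 Å for C2-C10 and 1.91 Å for C5-O11 at the transition state of path 3, and the two forming bonds have made 45% of their change in bond order on average. It comes to a 27.1 kcal/mol barrier in electronic energy above the separated molecules at ωB97M-V/def2-TZVP//B3LYP-D3(BJ)/def2-SVP in the gas phase on path 3.

The eight barriers show a range of 2.8 kcal/mol between the lowest and the highest value of the barrier in electronic energy above the separated molecules at ωB97M-V/def2-TZVP//B3LYP-D3(BJ)/def2-SVP in the gas phase in the series. Now set path 1 beside path 7. The barrier in electronic energy above the separated molecules at ωB97M-V/def2-TZVP//B3LYP-D3(BJ)/def2-SVP in the gas phase of path 1 and that of path 7 lie 0.7 kcal/mol apart, which counts as about the same. In the end, path 1 and path 7 lie too close to name a winner.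

How evenly do the two new bonds come along? In rising order of the synchronicity at the transition state: path 2, 0.65, and path 1, 0.66, and path 7, 0.68, and path 8, 0.69, about the same; path 5, 0.91, and path 4, 0.94, and path 6, 0.94, about the same; path 3, 1.00.

Bond by bond, at the transition state of path 2, C2-O11 is less advanced than C5-C10, and at the transition state of path 1, C5-C10 is further along than C2-O11. On the ring side, at the transition state of path 7, C1-C10 is further along than C8-O11, and at the transition state of path 8, C8-O11 is less advanced than C1-C10. Back on the chain, at the transition state of path 3, C5-O11 and C2-C10 are about equally far along.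

Now the two products drawn above. Path 1 comes to a reaction energy on path 1 of -22.3 kcal/mol in electronic energy between the separate, relaxed molecules of the two sides at ωB97M-V/def2-TZVP//B3LYP-D3(BJ)/def2-SVP in the gas phase. Path 7 comes to a reaction energy on path 7 of 6.0 kcal/mol in electronic energy between the separate, relaxed molecules of the two sides at ωB97M-V/def2-TZVP//B3LYP-D3(BJ)/def2-SVP in the gas phase.

Does the reaction energy go along with the barrier here?

Among the eight paths, in six of the eight pairs that differ in both, the lower barrier in electronic energy above the separated molecules at ωB97M-V/def2-TZVP//B3LYP-D3(BJ)/def2-SVP in the gas phase goes with the lower reaction energy between the separate, relaxed molecules of the two sides, in the other two with the higher; in six further pairs the barrier differs though the reaction energy does not.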